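`s1c(ccc1)C[C:5](=[O:10])[N:3]1[CH2:1][CH2:6][CH:2]([CH2:8][CH2:4]1)[c:9]1[n:7]c(no1)-c1sccc1`

On both sides of the step every bond stays in place: N3 keeps its acyl group, in which C5 carries O10 and a methylene arm leading to a thiophene ring, and C2 keeps C9 of an oxadiazole ring, whose far carbon bears another thiophene ring. Start and end share this drawing:

`s1c(ccc1)C[C:5](=[O:10])[N:3]1[CH2:1][CH2:6][CH:2]([CH2:8][CH2:4]1)[c:9]1[n:7]c(no1)-c1sccc1`

The moving part is the ring C1-C6-C2-C8-C4-N3, in which N3 is also bonded to C1, and the acyl group and the oxadiazole ring sit at opposite ends of it, on N3 and C2. What happens here is a piperidine ring moving out of its chair. The chair is the one in which C9 on C2 is axial. The path starts from this chair, which need not be the lower one. The neural network potential OrbMol v2 provided both geometries and energies.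

The forecaster reasoned from the drawing alone and took a plain carbocycle of the same size as the reference. The ring atoms had to pass a crest at which several torsions were almost eclipsed, before dropping into a twist-boat. N3, as an amide nitrogen joined to C5 and O10, looked almost planar and already flattened the ring around C1 and C4, which promised cheaper eclipsing at that end, although the rigid amide plane kept the thienylmethyl arm and O10 pressed against the hydrogens on C1 and C4. The start also seemed raised, since the oxadiazole ring on C2 met syn-axial hydrogens on C1 and C4, and turning edge-on could soften those contacts only in part. As the substituent on C2 moved towards a pseudo-equatorial position the contacts would ease, which brought the crest a little nearer to the start. The thiophene rings, far from the moving atoms, were taken as spectators, and the forecast set the barrier moderately below the carbocyclic reference.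

The calculation followed the ring atoms step by step along the path. The two minima are a chair and a boat-like form. C2-C9 turns as well on the way. At the other end of the ring, attention turns to N3 and its bond to C5. The angle sum at N3 goes from about 355° in the chair to 360° at the top of the barrier and to about 360° in the boat-like form. The tilt about C5-N3, counted from flat, measures about 5° at the top of the barrier. The scale is gas-phase electronic energy, from the starting minimum. On this scale the ring passes over a barrier of 2.7 kcal/mol. The path was followed from one initial conformer. The guess for the barrier, 9.3 kcal/mol, turned out 6.6 kcal/mol too high. The potential imitates ωB97M-V with def2-TZVPD. End minus start is -0.3 kcal/mol, too little to call one the lower. Other ways out of this chair, and the other chair, were not computed.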